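Start with what you can read off the drawing: `CC(C)/[CH:7]=[S+:5]/[O-:8].FC(F)(F)[C:9]#[CH:1]>>CC(C)[C@H:7]1[S:5][O:8][CH:1]=[C:9]1C(F)(F)F`. On the left you have a chain of three atoms, C7, S5 and O8, with a double bond from C7 to S5, a formal plus on S5 and a formal minus on O8. C7 carries an isopropyl group and one hydrogen. The partner is an alkyne: C9 bears the trifluoromethyl group, and C1 bears only hydrogen. Which bonds must form? Two: C7-C9 and O8-C1. C7-S5 drops to a single bond, C1-C9 drops from a triple to a double bond, and the drawn product holds a ring of five atoms: C7, S5, O8, C1 and C9.

What do we change? Swap the isopropyl group for a 3-chlorophenyl group, and the partner on the left becomes `[O-:8]/[S+:5]=[CH:7]/c1cccc(Cl)c1`. The alkyne stays as it was. Where does the change sit? Directly on C7, an atom that gains a bond in this reaction.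

What might you say from the structures alone? The forecaster reasoned that the alkyne would be poor in electrons and that the filled orbital of the three-atom unit would donate into its empty orbital. The forecaster expected the aryl ring to be conjugated with the C7-S5 double bond, and it reasoned that part of this conjugation would be sacrificed as C7 became tetrahedral. The chlorine should pull electron density from the ring and weaken the donation further. The isopropyl group should donate electrons and would have no conjugation to lose. The forecaster concluded that the isopropyl member would have the lower barrier, and it guessed a size for the gap too.

You need one convention for the energies: unless something else is named, an energy here is an electronic energy at ωB97M-V/def2-TZVP on geometries from B3LYP-D3(BJ)/def2-SVP in the gas phase, and a barrier is counted from the separated molecules. Now the order of the two members: the blind forecast that the isopropyl member would have the lower barrier does not hold: the barrier in electronic energy above the separated molecules at ωB97M-V/def2-TZVP//B3LYP-D3(BJ)/def2-SVP in the gas phase for the 3-chlorophenyl member, 14.6 kcal/mol, is lower than that for the isopropyl member, 16.2 kcal/mol. Put as one difference, the barrier in electronic energy above the separated molecules at ωB97M-V/def2-TZVP//B3LYP-D3(BJ)/def2-SVP in the gas phase of the 3-chlorophenyl member lies 1.6 kcal/mol below that of the isopropyl member. The blind forecast of 2.5 kcal/mol for the gap by which the isopropyl member would lie below the other, both barriers taken in electronic energy above the separated molecules at ωB97M-V/def2-TZVP//B3LYP-D3(BJ)/def2-SVP in the gas phase, came out 4.1 kcal/mol too large.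

Now look at the two transition states. The group sits on C7, and the bond to ask about is C7-C9, then O8-C1. You also need a convention for this part: bond orders are Wiberg bond orders in the IAO basis, at B3LYP-D3(BJ)/def2-SVP. Put the two members side by side: the two members are about the same in the C7-C9 distance, the O8-C1 distance, the mean share of their change in bond order that the two forming bonds have made and the synchronicity, all at the transition state. And within each member, how do the two forming bonds compare? At the transition state of the isopropyl member, O8-C1 and C7-C9 are about equally far along, and O8-C1 and C7-C9 are about equally far along at the transition state of the 3-chlorophenyl member. Where on the path does each saddle point sit? The transition state is early in both members.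

Where does the step end? In the ring you saw drawn at the start. Comparing the two reactions from end to end, the reaction energy in electronic energy between the separate, relaxed molecules of the two sides at ωB97M-V/def2-TZVP//B3LYP-D3(BJ)/def2-SVP in the gas phase for the 3-chlorophenyl member, -59.7 kcal/mol, is higher than that for the isopropyl member, -61.2 kcal/mol. Finally, take the pair of barriers again: the barrier in electronic energy above the separated molecules at B3LYP-D3(BJ)/def2-SVP in the gas phase for the isopropyl member, 5.0 kcal/mol, and that for the 3-chlorophenyl member, 4.5 kcal/mol, are about the same.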